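`O[CH:6](O)[CH2:9][OH:8]`

The ring of four reacting atoms at the saddle point, C6, C9, O8 and H8, belongs to the step `O[CH:6](O)[CH2:9][OH:8]>>O[CH2:6]O.[O:8]=[CH2:9]`. Sorted by what happens to the bonds, this step stands with steps that start from one molecule, from two public data sets, recomputed at one level, in which likewise a carbon-hydrogen bond forms, a carbon-carbon bond breaks, a hydrogen-oxygen bond breaks and a carbon-oxygen single bond becomes a double bond. In the steps of one class the same bonds change and the same ones share an atom; the members have at most 10 non-hydrogen atoms.

The reactant `[OH:8][CH2:9][CH:6](O)O` is a neutral chain of two carbon atoms carrying three hydroxyl groups. C6 is the carbon with two of these hydroxyl groups, and its remaining positions hold one hydrogen atom and the bond to C9. C9 is a methylene carbon: it bears two hydrogen atoms and the third hydroxyl group, whose oxygen is O8 and whose hydrogen is H8. The four named atoms lie along one connected path, C6 to C9 to O8 to H8, and the two ends of that path, C6 and H8, share no bond in the reactant. Two bonds break in this step: C6-C9, the sole carbon-carbon bond of the molecule, and O8-H8, the hydroxyl bond on the methylene end. One bond forms: C6-H8, between the two ends of the path. C9-O8 rises to a double bond. The products are `O[CH2:6]O`, methanediol, in which C6 now bears the former H8 as a second hydrogen beside its two hydroxyl groups, and `[CH2:9]=[O:8]`, formaldehyde, in which C9 bears two hydrogen atoms and the double bond to O8.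

B3LYP-D3(BJ)/def2-SVP for energies, geometries and harmonic frequencies alike, an ideal gas at 298.15 K and 1 atm; in this class one molecule passes through the saddle point, and barriers count from the minimum at the reactant end of the path. From electronic to Gibbs free energy a barrier adds three changes: zero-point energy, thermal enthalpy, and entropy times minus the temperature. This step has an electronic barrier of 98.8 kcal/mol; in free energy it stands at 92.3 kcal/mol: a correction of -6.5 kcal/mol. By itself the entropy term is -1.4 kcal/mol: on one molecule's way to the saddle point, translation and nearly all rotation stay as they were. 191 of this class's steps give a median correction of -5.2 kcal/mol; their middle four fifths span -6.4 kcal/mol to -3.9 kcal/mol; the step told here lies under that range. An estimate for a further step of the class: its electronic barrier with 5.2 kcal/mol taken off, give or take 1.3 kcal/mol; at least four counted steps in five bear that out. 98.8 kcal/mol less 5.2 kcal/mol leaves 93.6 kcal/mol; computed: 92.3 kcal/mol; the gap, 1.3 kcal/mol, lies inside the margin; the margin is the longer of that range's two sides from the median, so a step beyond the end nearer the median can still lie inside it.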